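`CO[C@@:10]12[CH:3]=[CH:8][C@@H:6]([C:2](=O)[O:1]1)[CH:7]=[C:9]2C(F)(F)F`

A methoxy group sits on C10 and a trifluoromethyl group on its ring neighbour C9, while C6 carries a hydrogen and the carbonyl carbon C2: `CO[C@@:10]12[CH:3]=[CH:8][C@@H:6]([C:2](=O)[O:1]1)[CH:7]=[C:9]2C(F)(F)F>>CO[c:10]1[cH:3][cH:8][cH:6][cH:7][c:9]1C(F)(F)F.O=[C:2]=[O:1]`. The step drawn here, read from left to right, is a retro-Diels-Alder loss of carbon dioxide from the bicyclic adduct of a 2-pyrone and an alkyne.

The reactant `CO[C@:10]12[CH:3]=[CH:8][C@H:6]([CH:7]=[C:9]1C(F)(F)F)[C:2](=O)[O:1]2` has two bridgeheads, C10 and C6, linked by three bridges of two atoms each: the alkene pair C3 and C8, the alkene pair C9 and C7, and the ester pair O1 and C2. C10 is bonded to two oxygens, the methoxy oxygen and O1, and to two carbons, C3 and C9. C2 also bears the carbonyl oxygen. C3, C8 and C7 each carry one hydrogen.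

The product side holds two molecules. The first, `COc1ccccc1C(F)(F)F`, is a benzene ring with the methoxy group and the trifluoromethyl group on neighbouring ring carbons. The second, `O=[C:2]=[O:1]`, is carbon dioxide, built from C2, O1 and the carbonyl oxygen of the reactant.

Two bonds break: C6-C2 and C10-O1. No bond forms between atoms that are unbonded in the reactant. O1-C2 rises to a double bond. C6-C8, C6-C7, C3-C10 and C10-C9, drawn single in the reactant, gain double-bond character as bonds of the benzene ring. C8-C3 and C7-C9, drawn double in the reactant, are bonds of that ring in the product. The partners of C6 on the product side are C7, C8 and its hydrogen; those of C10 are the methoxy oxygen, C3 and C9.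

The two levels differ in how the energy is computed, not in the structures: the geometries are those of B3LYP-D3(BJ)/def2-SVP; the comparison is of electronic energies in the gas phase; by reaction energy is meant the difference between the separate, relaxed molecules of the two sides. For this step the calculation gives a reaction energy of -47.8 kcal/mol at B3LYP-D3(BJ)/def2-SVP and of -53.2 kcal/mol at B3LYP-D3(BJ)/def2-TZVP; that is a shift of -5.4 kcal/mol. For this class (367 counted steps), the median shift is -5.2 kcal/mol, with eight of ten between -6.1 kcal/mol and -4.8 kcal/mol; this step, one of those counted, lies inside that span. With a further step of this class in hand, take 5.2 kcal/mol off its reaction energy at B3LYP-D3(BJ)/def2-SVP to estimate the one at B3LYP-D3(BJ)/def2-TZVP, with a margin of 0.9 kcal/mol, as far as that span reaches from the median; it is the shift's spread that the margin measures: how near either level comes to the true value is another matter. Worked on this step, -47.8 kcal/mol less 5.2 kcal/mol makes -53.0 kcal/mol; the value computed at B3LYP-D3(BJ)/def2-TZVP is -53.2 kcal/mol, 0.2 kcal/mol away, inside the margin. On the same geometries the more reliable ωB97M-V/def2-TZVP gives this step a reaction energy of -43.0 kcal/mol.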